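`C[n:3]1[n:4][n:9][c:5](-c2ccc(-c3ccc(Cl)cc3)cc2)[n:8]1`

The question is which bonds this step changes and where it stands among the steps of its class. A methyl group sits on N3, and C5 carries a benzene ring that has a second benzene ring para to C5, with a chlorine atom para to the link between the two rings. The reaction as drawn is `C[n:3]1[n:4][n:9][c:5](-c2ccc(-c3ccc(Cl)cc3)cc2)[n:8]1>>C[N-:3][N+:8]#[C:5]c1ccc(-c2ccc(Cl)cc2)cc1.[N:4]#[N:9]`. The step drawn here, read from left to right, is a loss of dinitrogen from a 2-substituted tetrazole to a nitrile imine.

The left side holds one molecule, built on a five-membered ring of four nitrogen atoms and one carbon atom. Read round from the methylated nitrogen, the ring runs N3, N4, N9, C5, N8 and closes back on N3. N4, N9 and N8 carry no substituent. The right side holds two molecules. One is dinitrogen, made of N4 and N9 and drawn with a triple bond. The other is an open chain in which N3 is bonded to N8 and N8 to C5. Its formal charges are minus on N3 and plus on N8, whereas the ring is drawn without formal charges. Two bonds break, C5-N9 and N3-N4, and each of them is a ring bond. The product side has no bond between atoms that were apart on the left. C5-N8 is drawn as a ring bond on the left and as a triple bond on the right. On the right, N3 has two neighbours, the methyl carbon and N8, and C5 has two, N8 and the first carbon of the benzene ring.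

Both levels are run on one set of geometries, from B3LYP-D3(BJ)/def2-SVP; the comparison is of electronic energies in the gas phase; by reaction energy is meant the difference between the separate, relaxed molecules of the two sides. The reaction energy of this step is 25.5 kcal/mol at M06-2X/def2-TZVP, 28.7 kcal/mol at ωB97M-V/def2-TZVP: the reaction energy shifts by +3.2 kcal/mol. Over 274 counted steps of this class, the same change of level shifts the reaction energy by +3.6 kcal/mol in the median, by +3.0 kcal/mol to +5.4 kcal/mol in eight of ten; this step, one of those counted, lies inside that span. With a further step of this class in hand, the reaction energy at ωB97M-V/def2-TZVP is estimated as the one at M06-2X/def2-TZVP plus 3.6 kcal/mol; the margin is 1.8 kcal/mol, as far as that span reaches from the median; such a margin covers the move from one level to the other and says nothing of the error left at the second. Worked on this step, 25.5 kcal/mol plus 3.6 kcal/mol makes 29.1 kcal/mol; at ωB97M-V/def2-TZVP the calculation gives 28.7 kcal/mol; 0.4 kcal/mol apart, inside the margin.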